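`Fc1ccccc1[C:7]([C:1]1=[C:5]([CH3:6])CCC1)=[O:9]>>Fc1ccccc1/[C:7](=[C:1]1\CCC[C:5]1=[CH2:6])[OH:9]`

`C1C[C:5]([CH3:6])=[C:1]([C:7](C2CC2)=[O:9])C1>>C1C[C:5](=[CH2:6])/[C:1](=[C:7](/C2CC2)[OH:9])C1`

The two reactions drawn here belong to one class: read from left to right, each is a [1,5] sigmatropic shift of hydrogen from a methyl group, cis to the carbonyl group, to the oxygen of an enone or enal, giving a dienol.

The single change between the two structures is the group on C7: the 2-fluorophenyl member carries a benzene ring there, with fluorine on the ring carbon next to the point of attachment, and the cyclopropyl member carries a cyclopropyl ring. Everything else in the two reactants is the same. Each is an enone built on a five-membered carbon ring that contains one double bond. That double bond joins C1 and C5. C1 bears the carbonyl carbon C7, whose oxygen is O9, and C5 bears the methyl carbon C6, which holds H6. In both reactions the H6-O9 bond forms and the H6-C6 bond breaks. C6-C5 rises to a double bond, and C1-C7 rises to a double bond. C5-C1 drops to a single bond, and C7-O9 drops to a single bond. The varied group therefore stands on an atom that neither gains nor loses a bond to H6, but whose bonds to O9 and C1 change order as drawn; it is directly next to O9, the atom that receives H6. Each member gives a dienol, with a hydroxyl group on C7 and a methylene end on C5.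

Two barriers that lie 1.0 kcal/mol or less apart count as too close to call; all barriers here are electronic energies from one level, B3LYP-D3(BJ)/def2-SVP; both media use one set of geometries, optimised in the gas phase; for either member a barrier is the height above the reactant at its lowest located minimum. In the gas phase the calculation gives 28.4 kcal/mol for the 2-fluorophenyl member and 29.6 kcal/mol for the cyclopropyl member; the gap is 1.2 kcal/mol, and the lower barrier is the 2-fluorophenyl member's. The 2-fluorophenyl member comes to a barrier of 29.2 kcal/mol in a conductor-like polarizable continuum model of toluene, the cyclopropyl member to one of 30.2 kcal/mol, a gap of 1.0 kcal/mol: too close to call. Set against the gas phase, the conductor-like model of toluene moves the 2-fluorophenyl member's barrier by +0.8 kcal/mol and the cyclopropyl member's by +0.6 kcal/mol; the gap between the two, counted as the cyclopropyl member's barrier less the 2-fluorophenyl member's, changes from +1.2 kcal/mol to +1.0 kcal/mol, by 0.2 kcal/mol. Among 199 counted pairs that 138 reactions of the class form, the sizes of the moves have these medians: 0.6 kcal/mol for a barrier, 0.1 kcal/mol for a gap; for eight of ten gaps the move is 0.3 kcal/mol or less; the order that is called in the gas phase, in 77 pairs, stands in the conductor-like model of toluene in 69, is turned round in none and is too close to call in 8; the class's count takes in this pair too. For a further pair of this class, the gap in the conductor-like model of toluene is usually found within 0.3 kcal/mol of the gap in the gas phase; against a gap's 0.1 kcal/mol, a barrier's own median move is 0.6 kcal/mol: twice as much or more; what is counted is what the change of medium does to a pair's gap, not the error of the continuum model. Here the gap moves by 0.2 kcal/mol, which is within the allowance of 0.3 kcal/mol; the order of the two is called in the gas phase and too close to call in the conductor-like model of toluene.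

How often such an estimate holds was counted on some computed cases of the class; for further cases it may hold less often.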